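All four paths start from the same two molecules, the sulfine `CC(C)/[CH:5]=[S+:8]/[O-:7]` and the alkene `C/[CH:2]=[CH:1]\CC#N`. In the sulfine, C5 carries an isopropyl group and a hydrogen and is double-bonded to S8. S8 bears a formal positive charge and is joined to O7, which bears a formal negative charge. The alkene joins C2, which carries a methyl group, to C1, which carries a cyanomethyl group. Two bonds form in every path: one from C5 to an alkene carbon and one from O7 to the other alkene carbon. C5-S8 drops to a single bond, and C2-C1 drops to a single bond. The product holds a ring of five atoms, with S8 bonded directly to O7.

The two alkene carbons carry different groups, and this creates the fork. One pairing is drawn here: `CC(C)/[CH:5]=[S+:8]/[O-:7].C/[CH:2]=[CH:1]\CC#N>>CC(C)[C@@H:5]1[S:8][O:7][C@H:1](CC#N)[C@@H:2]1C`. In it, C5-C2 forms and O7-C1 forms, placing the methyl-bearing carbon at the carbon of the sulfine. Each pairing comes as an endo and an exo path, and their drawn products differ in configuration at C5. The endo methyl-bearing carbon at carbon path leads to `CC(C)[C@@H]1SO[C@H](CC#N)[C@@H]1C`. The endo methyl-bearing carbon at carbon path: this sulfine has two forms, and this step starts from the one with the larger group on carbon across from the oxygen; its barrier and reaction energy count from that form alone. The exo methyl-bearing carbon at carbon path leads to `CC(C)[C@H]1SO[C@H](CC#N)[C@@H]1C`. The exo methyl-bearing carbon at carbon path: this sulfine has two forms, and this step starts from the one with the larger group on carbon across from the oxygen; its barrier and reaction energy count from that form alone.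

The other pairing is drawn as `CC(C)/[CH:5]=[S+:8]/[O-:7].C/[CH:2]=[CH:1]\CC#N>>CC(C)[C@H:5]1[S:8][O:7][C@H:2](C)[C@@H:1]1CC#N`. Here C5-C1 forms and O7-C2 forms, placing the methyl-bearing carbon at the oxygen of the sulfine. The exo methyl-bearing carbon at oxygen path leads to `CC(C)[C@H]1SO[C@H](C)[C@@H]1CC#N`. The exo methyl-bearing carbon at oxygen path: this sulfine has two forms, and this step starts from the one with the larger group on carbon across from the oxygen; its barrier and reaction energy count from that form alone. The endo methyl-bearing carbon at oxygen path leads to `CC(C)[C@@H]1SO[C@H](C)[C@@H]1CC#N`. The endo methyl-bearing carbon at oxygen path: this sulfine has two forms, and this step starts from the one with the larger group on carbon across from the oxygen; its barrier and reaction energy count from that form alone.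

Several questions are open. How far have the new bonds come at each transition state? How high is each barrier, and do the two pairings or the endo and exo forms separate the barriers? What charges do the reacting atoms carry?

At each transition state the reacting atoms form a ring of five atoms: C5, S8, O7 and the two alkene carbons. The charges are IAO charges and the bond orders are of Wiberg's kind, in the IAO basis, at B3LYP-D3(BJ)/def2-SVP. How far have C5-C2 and O7-C1 come in the carbon pairing? C5-C2 has covered 40% of the way to its product bond order at the transition state of the endo methyl-bearing carbon at carbon path, and O7-C1 has covered 33% of the way to its product bond order. The exo form of this pairing has its own values: C5-C2 has covered 39% of the way to its product bond order at the transition state of the exo methyl-bearing carbon at carbon path, and O7-C1 has covered 32% of the way to its product bond order. The same question now goes to C5-C1 and O7-C2 in the oxygen pairing. C5-C1 has covered 37% of the way to its product bond order at the transition state of the exo methyl-bearing carbon at oxygen path, and O7-C2 has covered 32% of the way to its product bond order. The endo form of this pairing has its own values: C5-C1 has covered 39% of the way to its product bond order at the transition state of the endo methyl-bearing carbon at oxygen path, and O7-C2 has covered 32% of the way to its product bond order. Across the series, the transition state is early in all four paths.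

Now the barriers. Here the level is ωB97M-V/def2-TZVP//B3LYP-D3(BJ)/def2-SVP in the gas phase, energies are told in electronic energy and a barrier is measured from the separated molecules, save where something else is named. In rising order of the barrier in electronic energy above the separated molecules at ωB97M-V/def2-TZVP//B3LYP-D3(BJ)/def2-SVP in the gas phase: the endo methyl-bearing carbon at carbon path, 18.7 kcal/mol, and the exo methyl-bearing carbon at carbon path, 18.7 kcal/mol, and the endo methyl-bearing carbon at oxygen path, 18.8 kcal/mol, and the exo methyl-bearing carbon at oxygen path, 19.2 kcal/mol, about the same. The series spans a range of 0.5 kcal/mol between the lowest and the highest value of the barrier in electronic energy above the separated molecules at ωB97M-V/def2-TZVP//B3LYP-D3(BJ)/def2-SVP in the gas phase in the series. Within the carbon pairing, the barrier in electronic energy above the separated molecules at ωB97M-V/def2-TZVP//B3LYP-D3(BJ)/def2-SVP in the gas phase of the endo methyl-bearing carbon at carbon path and that of the exo methyl-bearing carbon at carbon path lie 0.0 kcal/mol apart, which counts as about the same. The exo methyl-bearing carbon at carbon path and the endo methyl-bearing carbon at carbon path lie too close to name a winner. Between the two pairings, the barrier in electronic energy above the separated molecules at ωB97M-V/def2-TZVP//B3LYP-D3(BJ)/def2-SVP in the gas phase of the endo methyl-bearing carbon at oxygen path and that of the exo methyl-bearing carbon at carbon path lie 0.1 kcal/mol apart, which counts as about the same. The two exo paths can be set side by side as well: the barrier in electronic energy above the separated molecules at ωB97M-V/def2-TZVP//B3LYP-D3(BJ)/def2-SVP in the gas phase of the exo methyl-bearing carbon at carbon path and that of the exo methyl-bearing carbon at oxygen path lie 0.5 kcal/mol apart, which counts as about the same.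

What do the ring closures release? In rising order of the reaction energy in electronic energy between the separate, relaxed molecules of the two sides at ωB97M-V/def2-TZVP//B3LYP-D3(BJ)/def2-SVP in the gas phase: the endo methyl-bearing carbon at carbon path, -37.9 kcal/mol, and the exo methyl-bearing carbon at oxygen path, -37.8 kcal/mol, and the exo methyl-bearing carbon at carbon path, -37.1 kcal/mol, about the same; the endo methyl-bearing carbon at oxygen path, -35.3 kcal/mol.

The charges at the transition states can now be set side by side. On the alkene carbons, the calculation finds a charge of -0.15 e on C2 at the transition state of the endo methyl-bearing carbon at carbon path and a charge of -0.04 e on C1. The exo form of the carbon pairing shows a charge of -0.15 e on C2 at the transition state of the exo methyl-bearing carbon at carbon path and a charge of -0.04 e on C1. The exo form of the oxygen pairing shows a charge of -0.17 e on C1 at the transition state of the exo methyl-bearing carbon at oxygen path and a charge of -0.02 e on C2. Its endo form shows a charge of -0.17 e on C1 at the transition state of the endo methyl-bearing carbon at oxygen path and a charge of -0.02 e on C2. On the atoms of the sulfine, the endo form of the carbon pairing carries a charge of -0.26 e on C5 at the transition state of the endo methyl-bearing carbon at carbon path and a charge of -0.72 e on O7. The exo form of the oxygen pairing carries a charge of -0.27 e on C5 at the transition state of the exo methyl-bearing carbon at oxygen path and a charge of -0.72 e on O7.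

The barriers can also be read at the level of the geometries. The carbon pairing has a barrier on the endo methyl-bearing carbon at carbon path of 7.3 kcal/mol in electronic energy above the separated molecules at B3LYP-D3(BJ)/def2-SVP in the gas phase and a barrier on the exo methyl-bearing carbon at carbon path of 7.3 kcal/mol in electronic energy above the separated molecules at B3LYP-D3(BJ)/def2-SVP in the gas phase. The oxygen pairing has a barrier on the endo methyl-bearing carbon at oxygen path of 7.7 kcal/mol in electronic energy above the separated molecules at B3LYP-D3(BJ)/def2-SVP in the gas phase and a barrier on the exo methyl-bearing carbon at oxygen path of 8.1 kcal/mol in electronic energy above the separated molecules at B3LYP-D3(BJ)/def2-SVP in the gas phase.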